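At the reactant end of the path, before any bond has started to change, one neutral molecule stands alone, and the whole reaction as drawn is `C[Se@@:6](=[O:9])[CH2:2][CH2:1]c1ccc(Br)cc1>>C[Se:6][OH:9].Brc1ccc([CH:1]=[CH2:2])cc1`.

As drawn, from left to right, this step is a selenoxide syn elimination.

What does the reactant carry at its reacting atoms? Selenium Se6 bears three groups as drawn: a methyl group, the doubly bonded oxygen O9 and the carbon C2. It is drawn with a defined configuration. C2 is a methylene carbon, with two hydrogens, Se6 and C1 as its neighbours. C1 is a methylene carbon as well. One of its two hydrogens is named H1, and it also bears a benzene ring. That ring has a bromine at the para position, so the aryl group stands directly on C1, while C2 carries no group beyond its hydrogens. No formal charge is drawn on any atom.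

Which atoms take part? The chain O9, Se6, C2, C1, H1 runs through the reactant, with O9 at one end and H1 at the other. The methyl group on Se6 and the para-bromophenyl group on C1 stay attached to the atoms that bear them, and the bromine stays on its ring.

Which bonds change? One bond forms and two break. H1-O9 forms, so the hydrogen H1 ends up on the oxygen. H1-C1 breaks, and C2-Se6 breaks. Between the two carbons, C1-C2 rises to a double bond, while Se6-O9 drops to a single bond.

What stands at the product end? There are two molecules in place of one. The first is `C[Se:6][OH:9]`: Se6 still bears its methyl group and O9, and O9 now bears the former H1. The second is `[CH2:2]=[CH:1]c1ccc(Br)cc1`: C1 keeps the para-bromophenyl group and one hydrogen, and C2 is a methylene end with its two hydrogens. Selenium is absent from this second molecule, and the drawn configuration at Se6 has gone with the third group.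

Where, between these two ends, does the saddle point lie?

How far a bond has come means the share that it has made of its change in Wiberg bond order between the path's two ends; energies are electronic, at B3LYP-D3(BJ)/def2-SVP, in the gas phase, counted from the minimum at the reactant end of the path. The step has a barrier of 18.4 kcal/mol and a reaction energy of -6.6 kcal/mol. The saddle point in numbers: H1-O9 1.29 Å (bond order 0.41), H1-C1 1.34 Å (bond order 0.47) and C2-Se6 2.37 Å (bond order 0.53). The 73 steps of its class, computed alike, have a median of 46% for how far the three forming and breaking bonds have come at the saddle point, and eight of ten lie between 44% and 48%; here it is 45% on the mean: this step lies at the lower edge of that span, within a point of its end. Halved at the median of their reaction energies, -6.7 kcal/mol, these steps show a median of 46% at the saddle points of the more downhill half and of 47% in the other half: within a point of each other: in this class the two halves do not part; this step is of the less downhill half. Three classes, computed alike and ordered by their median reaction energies, each with that median and, behind it, the median of how far the bonds have come at its saddle points: 39 steps of the kind a 1,3-dipolar cycloaddition of a nitrile imine to an imine: -52.4 kcal/mol, 21%; 337 steps of the kind a retro-Diels-Alder loss of dinitrogen from a 3,6-dihydropyridazine to a diene: -31.5 kcal/mol, 39%; this step's own class, 73 steps: -6.7 kcal/mol, 46%. Within 2 points of the median of this step's class: there lie eight of ten or more of its steps, and so much a next step of the class has to allow for.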